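`c1(c(OC)ccc(F)c1)-c1ccnc2c1cc([nH]2)C1=CC[C@H]([N:2](CCC[CH2:3][Br:9])[C@H](C(C)C)C(O)=O)CC1`

The bonds in question are N2-C3 and C3-Br9 in this reaction: `c1(c(OC)ccc(F)c1)-c1ccnc2c1cc([nH]2)C1=CC[C@H]([N:2](CCC[CH2:3][Br:9])[C@H](C(C)C)C(O)=O)CC1>>[N+:2]1([C@H]2CC=C(c3cc4c([nH]3)nccc4-c3cc(ccc3OC)F)CC2)([CH2:3]CCC1)[C@H](C(C)C)C(O)=O.[Br-:9]`. N2-C3 forms and C3-Br9 breaks. The step is a ring closure in which an amine displaces bromide from its own chain.

In the reactant, N2 is a neutral amine nitrogen with three groups on it: a ring carbon of the cyclohexene, the carbon that bears the carboxylic acid and the isopropyl group, and a chain of four carbons. C3 is the terminal methylene of that chain and bears Br9. The methoxy- and fluoro-substituted benzene ring and the fused nitrogen heterocycle at the other end of the molecule hold neither of the changing bonds. The product has a new five-membered ring, made of one nitrogen and four carbons, and that nitrogen carries a formal positive charge. Bromide stands apart as an anion.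

That leaves some open questions. How long are N2-C3 and C3-Br9 at the saddle point? How much bond does each have there? How high does the barrier lie, and where do the products lie?

As yardsticks, the calculation gives C3-Br9 of length 1.95 Å at the start of the path and an N2-C3 distance of 1.53 Å at the end of the path. The saddle point shows 1.98 Å for N2-C3 and 2.59 Å for C3-Br9 at the saddle.

For the next question, the bond orders are Wiberg's, from GFN2-xTB. The computed saddle point has an N2-C3 bond order of 0.38 at the saddle point and a C3-Br9 bond order of 0.49.

Now the energy: barriers start from the starting minimum, in gas-phase free energy (low modes treated after Grimme, at 298 K and 1 atm), unless said otherwise. A neural network potential named OrbMol v2 supplied both energies and geometries.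

The step costs a 31.3 kcal/mol barrier. For the products, the computed result is a reaction energy of 4.1 kcal/mol from one end of the path to the other, the products staying together as an ion pair. The path started from a single initial conformer. The potential mimics ωB97M-V with def2-TZVPD. The reaction energy is uphill only because nothing solvates the ions in the gas phase: in a polar solvent such a ring closure runs downhill, to the ammonium salt.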